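`CO[B:5](OC)[CH2:6][C:1]#[C:8]C#N.C[CH:9]=[O:7]>>CO[B:5](OC)[O:7][C@@H:9](C)[C:8](C#N)=[C:1]=[CH2:6]`

`CO[B:5](OC)[CH2:6][C:1]#[C:8]CC#N.C[CH:9]=[O:7]>>CO[B:5](OC)[O:7][C@@H:9](C)[C:8](CC#N)=[C:1]=[CH2:6]`

The pair shown is made of two reactions of a single class: each time, from left to right as drawn, a propargylboration of an aldehyde, in which the far end of the triple bond takes the carbonyl carbon over a ring of six.

One group on C8 separates the two reactions: the cyano member carries a cyano group there, the cyanomethyl member a cyanomethyl group, a methylene carbon that holds the cyano group. On the left-hand side of each stand two molecules. One is acetaldehyde, with its carbonyl bond O7-C9. The other has B5, bearing two methoxy groups, attached to the methylene carbon C6, and C6 attached to C1 of the triple bond C8-C1, whose far end C8 holds the varied group. On the right-hand side of each stands a single molecule. Here C8-C9 and B5-O7 are new bonds, and C6-B5 is gone. C8-C1 drops to a double bond, C1-C6 rises to a double bond, and O7-C9 drops to a single bond, so that C8, C1 and C6 form an allene with a terminal methylene group at C6. C9 now joins C8 to O7 and holds a methyl group and a hydrogen, and O7 links C9 to B5. The varied group stands on C8 on both sides, directly on an atom whose bonds change: the cyano member's cyano carbon is bonded to C8, and in the cyanomethyl member its methylene carbon is bonded to C8, with the cyano group one atom further off.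

Reaction energies are ranked with their signs, the more negative being the lower, and not ranked at 1.0 kcal/mol or less apart; both reaction energies are defined alike: the difference between the separate, relaxed molecules of the two sides, with the left-hand side subtracted; reactants and products keep their gas-phase structures, and the solvent model is applied to these in a single-point calculation; only the medium changes; the reaction energies stay electronic and at B3LYP-D3(BJ)/def2-SVP. The reaction energies in the gas phase are -42.5 kcal/mol (the cyano member) and -48.2 kcal/mol (the cyanomethyl member); the cyanomethyl member's reaction energy is the lower of the two, by 5.7 kcal/mol. In a conductor-like polarizable continuum model of acetonitrile the cyano member shows a reaction energy of -39.2 kcal/mol, the cyanomethyl member one of -43.6 kcal/mol: the cyanomethyl member is lower in reaction energy by 4.4 kcal/mol. The difference, the cyanomethyl member's reaction energy less the cyano member's, is itself a reaction energy: that of a formal exchange, the cyanomethyl member's reaction run forwards and the cyano member's run backwards. The cyano member's reaction energy shifts by +3.3 kcal/mol between the gas phase and the conductor-like model of acetonitrile; the cyanomethyl member's shifts by +4.6 kcal/mol; the difference was -5.7 kcal/mol and becomes -4.4 kcal/mol: a change of 1.3 kcal/mol. The count for this class covers 37 pairs built from 41 reactions: a pair's difference changes by a median of 0.4 kcal/mol, against 3.5 kcal/mol for a reaction energy alone, both as sizes; in eight pairs out of ten the change is 0.8 kcal/mol or less; a lower member can be named in the gas phase in 26 pairs: in the conductor-like model of acetonitrile the same member is lower in 26, the other in none, and the call is too close in none; this pair is one of the pairs counted for the class. If a further pair from the class is to be judged, estimate the difference in the conductor-like model of acetonitrile by the one in the gas phase; eight times out of ten the two lie within 0.8 kcal/mol; the lower member stays the lower in 26 of 26 pairs that can be ranked; for a single reaction energy the median shift is 3.5 kcal/mol: at least twice a difference's 0.4 kcal/mol; agreement between the two settings is counted; the accuracy of the continuum model is a separate matter. Held against that rule, this pair's difference changes by 1.3 kcal/mol, outside the rule's 0.8 kcal/mol; the ranking is the same both times: the cyanomethyl member lies lower in the gas phase and in the conductor-like model of acetonitrile.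

How often such an estimate holds was counted on some computed cases of the class; for further cases it may hold less often.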